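In `CC(=O)[CH:6]=[N+:4]=[N-:9].C/[N:1]=[CH:3]/CC(F)F>>CC(=O)[C@@H:6]1[N:4]=[N:9][N:1](C)[C@H:3]1CC(F)F`, an acetyl group sits on C6 beside one hydrogen, and C6 is also the carbon end of the diazo unit, with a formal plus charge on N4 and a formal minus charge on N9. In the other molecule a methyl group sits on N1, while C3 bears one hydrogen and a methylene group that carries a difluoromethyl group. As drawn, from left to right, this step is a 1,3-dipolar cycloaddition of a diazo compound to an imine.

What is each molecule? The one with the acetyl group is a diazo ketone: its carbonyl carbon is bonded to C6, and two double bonds link C6, N4 and N9 in that order. The other is an imine, and C3-N1 is its one double bond.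

Which bonds form? C6-C3 forms between the diazo carbon and the imine carbon. N9-N1 forms between the terminal diazo nitrogen and the imine nitrogen.

What becomes of the bonds already there? C6-N4 drops to a single bond, and C3-N1 drops to a single bond. N4-N9 is drawn double on both sides of the arrow. No bond breaks.

What is new in the product? It holds a new five-membered ring of two carbons and three nitrogens. N4 and N9 carry no formal charge now. C6 bears the acetyl group and its hydrogen, C3 its hydrogen and its fluorinated chain, and N1 its methyl group, and C6 and C3 are drawn as stereocentres.

What shape do the reacting atoms take at the saddle point? There C6, N4, N9, N1 and C3 form a ring of five atoms, and the carbonyl of the acetyl group is s-cis to the reacting C6-N4 double bond.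

Both barriers are electronic energies in the gas phase, counted from the separated molecules, on geometries from B3LYP-D3(BJ)/def2-SVP. From M06-2X/def2-TZVP to ωB97M-V/def2-TZVP this step's barrier goes from 24.7 kcal/mol to 22.6 kcal/mol: by -2.1 kcal/mol. That move has a median of -1.7 kcal/mol in its class (46 steps computed alike) and runs from -2.4 kcal/mol to -0.9 kcal/mol in eight of ten: this step lies inside that span. For a next step of this class computed alike: add the class's median to the barrier at M06-2X/def2-TZVP and allow for 0.8 kcal/mol: in eight of ten or more of these steps the sum lay that near the barrier at ωB97M-V/def2-TZVP. For this step the sum is 23.0 kcal/mol and the barrier at ωB97M-V/def2-TZVP 22.6 kcal/mol: 0.4 kcal/mol apart, within the allowance; without the median added the miss is 2.1 kcal/mol; this step is one of the 46 steps counted.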